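The 4-chlorophenyl member: `Clc1ccc([C:4]([C:1]2=[C:6]([CH3:9])CCC2)=[O:7])cc1>>Clc1ccc(/[C:4](=[C:1]2\CCC[C:6]2=[CH2:9])[OH:7])cc1`. The cyclopropyl member: `C1C[C:6]([CH3:9])=[C:1]([C:4](C2CC2)=[O:7])C1>>C1C[C:6](=[CH2:9])/[C:1](=[C:4](/C2CC2)[OH:7])C1`.

Read from left to right, both reactions drawn here are of one class: each is a [1,5] sigmatropic shift of hydrogen from a methyl group, cis to the carbonyl group, to the oxygen of an enone or enal, giving a dienol.

One group is all that changes: C4 carries a 4-chlorophenyl ring in the 4-chlorophenyl member and a cyclopropyl ring in the cyclopropyl member. The rest of the two drawings is alike, atom for atom. Each starting material is a ketone built on a five-membered carbon ring with one double bond in it. That double bond is C6-C1. C1 bears the carbonyl carbon C4 with its oxygen O7, and C6 bears the methyl carbon C9, which holds the migrating hydrogen H9.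

In both members the hydrogen passes from carbon to oxygen: H9-C9 breaks and H9-O7 forms, in the same step. The double bonds shift along the chain O7, C4, C1, C6, C9: C4-O7 drops to a single bond, C1-C4 rises to a double bond, C6-C1 drops to a single bond, and C9-C6 rises to a double bond.

The changed group stands on C4. C4 keeps its three neighbours, the group, C1 and O7, and neither gains nor loses an atom. The group therefore sits next to O7, the atom that gains H9, one atom along that chain. C9, which gives up H9, lies at the other end of the chain. Each product has a hydroxyl group on C4, and C9 stands as a methylene end on the ring, with the 4-chlorophenyl or cyclopropyl group still on C4.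

Either member's barrier starts from the reactant at its lowest located minimum; two barriers that lie 1.0 kcal/mol or less apart count as too close to call; the geometries come from the gas phase for both media; all barriers here are electronic energies from one level, B3LYP-D3(BJ)/def2-SVP.

For the 4-chlorophenyl member the barrier in the gas phase is 28.2 kcal/mol, for the cyclopropyl member it is 29.6 kcal/mol; the 4-chlorophenyl member's is the lower by 1.4 kcal/mol.

In a conductor-like polarizable continuum model of acetonitrile the calculation gives 29.7 kcal/mol for the 4-chlorophenyl member and 30.8 kcal/mol for the cyclopropyl member: the two lie 1.1 kcal/mol apart, and the 4-chlorophenyl member has the lower barrier.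

With the change of medium the 4-chlorophenyl member's barrier moves by +1.5 kcal/mol and the cyclopropyl member's by +1.2 kcal/mol; taken as the cyclopropyl member's barrier less the 4-chlorophenyl member's, the gap is +1.4 kcal/mol in the gas phase and +1.1 kcal/mol in the conductor-like model of acetonitrile, a move of 0.3 kcal/mol.

Taking the counted pairs of the class together, 199 pairs of 138 reactions, a gap moves by 0.2 kcal/mol in the median where a barrier moves by 1.2 kcal/mol (sizes alone), and by 0.5 kcal/mol or less in eight pairs of ten; 77 of the pairs have a gap that is called in the gas phase: in the conductor-like model of acetonitrile the order is kept in 65 of these, turned round in none and too close to call in 12; this pair is one of those counted.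

Turning to a further pair of the class, the gap in the gas phase carries over to the conductor-like model of acetonitrile as it is, within 0.5 kcal/mol in eight cases of ten; a single barrier is another matter: its median move, 1.2 kcal/mol, is at least twice the gap's, 0.2 kcal/mol; these numbers are on the change of medium alone, not on how true the continuum model is.

This pair's own move of the gap, 0.3 kcal/mol, lies within the 0.5 kcal/mol that covers eight cases of ten; the pair's order holds: the 4-chlorophenyl member has the lower barrier in the gas phase and in the conductor-like model of acetonitrile.

How often such an estimate holds was counted on some computed cases of the class; for further cases it may hold less often.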